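Bonds to make and break in `N=[C:1]=[CH2:4].C[CH2:5][NH:7]N>>[H]/N=[CH:1]\[CH3:4].C/[CH:5]=[N:7]/N`: C1-H5 and C4-H7 form, C5-H5 and N7-H7 break. Sorted by what happens to the bonds, this step stands with steps that start from two molecules, from a public data set, recomputed alike, in which likewise two carbon-hydrogen bonds form, a carbon-hydrogen bond breaks, a hydrogen-nitrogen bond breaks, a carbon-nitrogen single bond becomes a double bond and a carbon-carbon double bond becomes a single bond. Of a structure only the changing bonds, and which of them have an atom in common, decide on membership; 10 non-hydrogen atoms is the largest member's size.

One molecule is a cumulated chain of three heavy atoms: a nitrogen carrying its own hydrogen is double-bonded to C1, and C1 is double-bonded to C4, a methylene end. C1, the central carbon, bears no hydrogen as drawn. The other molecule is ethylhydrazine. C5 is its methylene carbon, with a methyl group, N7 and two hydrogens on it, and one of those hydrogens is H5. N7 carries C5, H7 and an amino group, so the two hydrogens that leave sit on directly bonded atoms. H5 goes to the central carbon C1, and H7 goes to the end carbon C4: both cross from the hydrazine to the chain in the same step. At the saddle point the reacting atoms form a ring of six atoms. C5-N7 rises to a double bond and C4-C1 drops to a single bond. The chain comes out as an imine, with the former H5 now on C1 and a methyl group at C4; the hydrazine comes out as a hydrazone, with its new double bond between C5 and N7.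

On geometries from B3LYP-D3(BJ)/def2-SVP throughout: electronic energies in the gas phase, with barriers from the separated molecules. From B3LYP/def2-SVP to B3LYP-D3(BJ)/def2-SVP this step's barrier goes from 42.4 kcal/mol to 37.5 kcal/mol: by -4.9 kcal/mol. Among the 62 steps of its class computed alike the median move is -5.6 kcal/mol; between -6.9 kcal/mol and -4.6 kcal/mol lie eight of ten: this step lies inside that span. For a next step computed alike expect the barrier at B3LYP-D3(BJ)/def2-SVP within 1.3 kcal/mol of its barrier at B3LYP/def2-SVP plus the class's median: eight of ten or more of the counted steps lay inside. Taken as it is, this step's barrier at B3LYP/def2-SVP misses the one at B3LYP-D3(BJ)/def2-SVP by 4.9 kcal/mol; adding the median gives 36.8 kcal/mol and leaves 0.7 kcal/mol: within the allowance. The 62 steps counted include this step.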